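We put the reaction on the board as drawn: `C[C:9](O)([OH:3])[C:2](C)(C)[O:1]O>>C[C:9](O)([O:1]O)[C:2](C)(C)[OH:3]`. Which oxygen of the two migrating groups, the carbon-bound oxygen of the hydroperoxy group or the oxygen of the hydroxyl group that changes places with it, is most negative at the transition state of the three places along the path?

We have two neighbouring carbons, one with a methyl group and two hydroxyl groups, the other with two methyl groups and a hydroperoxy group. One hydroxyl group and the hydroperoxy group swap carbons: C9-O1 forms, C2-O3 forms, C9-O3 breaks, C2-O1 breaks, and the reacting atoms make a ring of four.

The IAO charges on the labelled atoms, at B3LYP-D3(BJ)/def2-SVP, in e, each at the reactant end of the path, at the transition state and at the product end: C9 0.41, 0.44, 0.39; O3 -0.54, -0.57, -0.55; C2 0.21, 0.26, 0.22; O1 -0.24, -0.54, -0.25. O1 is the oxygen of the hydroperoxy group that is bonded to carbon, with the second peroxide oxygen as its other neighbour, and O1 is more negative at the transition state than at either end of the path: by 0.30 e than at the reactant end, by 0.29 e than at the product end.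

Bond by bond, the Wiberg order (IAO basis, at B3LYP-D3(BJ)/def2-SVP) at the reactant end of the path, the transition state, the product end: C9-O1 0.02, 0.10, 0.90; C2-O3 0.04, 0.48, 0.95; C9-O3 0.96, 0.43, 0.03; C2-O1 0.91, 0.20, 0.03. C2-O1 ties the hydroperoxy group to the carbon with two methyl groups, C9-O1 ties it to the carbon that keeps one hydroxyl group, and of the bonds that form or break, C2-O1, which breaks, has come furthest at the transition state, 80% of its change in bond order, and C9-O1, which forms, least, 8%. The synchronicity at the transition state is 0.72: it is counted over the bonds that form or break (C9-O1, C2-O3, C9-O3 and C2-O1), and 1 would mean that all of them have gone through the same share of their change in bond order. The transition state has a single imaginary frequency of 649i cm-1; of the stretching of the four forming and breaking bonds in that mode C2-O3 and C2-O1 make up the largest shares, 35% and 32%.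

Two of the changing bonds end at O1, one to each carbon of the ring. Reactant end of the path, transition state, product end: in that order, the sum of the Wiberg orders of the changing bonds that end at one atom: O1 (C9-O1 and C2-O1): 0.93, 0.30, 0.93, the transition state's the lowest of the three. Where a labelled atom with two or more changing bonds is more negative at the transition state than at either end of the path, the sum of these bonds' orders is lowest at the transition state, by 0.10 or more against both ends, in 95 of every 100 such atoms in the steps computed for this set as this one was, neither lowest nor highest by that much in 5, and highest in 0; O1 belongs to the 95 with the lowest sum at the transition state.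

For this exchange of the hydroxyl group and the hydroperoxy group between C9 and C2, the calculation gives a barrier in electronic energy above the minimum at the reactant end of the path at ωB97M-V/def2-TZVP//B3LYP-D3(BJ)/def2-SVP in the gas phase that comes to 69.7 kcal/mol.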